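Notes to self, the step to keep in mind: `C[C:1](=[O:3])/[CH:5]=[CH:8]\[O:6][C:4](=O)c1ccoc1>>C/[C:1]([O:3][C:4](=O)c1ccoc1)=[CH:5]/[CH:8]=[O:6]`.

The forecaster thought of an acyl group walking between two oxygens: O3 would attack C4 while O6 would let go of that same carbon.

Reading the drawing first. C1 carries the methyl group and the double-bonded O3, and it is joined to C5. C5 is double-bonded to C8, and C8 carries O6, the ester oxygen bound to C4. C4 keeps its own carbonyl oxygen and its furan ring on both sides of the arrow. One molecule goes in and one comes out. On the right, O3 is the ester oxygen on C1 and O6 is the aldehyde oxygen on C8. So O3-C4 forms and O6-C4 breaks, O3-C1 drops to a single bond, C8-O6 rises to a double bond, C1-C5 rises to a double bond, and C5-C8 drops to a single bond.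

The forecaster reasoned that the chain from O3 through C1, C5 and C8 to O6 would let C4 bridge the two oxygens in one cyclic move. It reasoned that reactant and product should lie close in energy. The forecaster expected a central transition state from that, with the breaking and the forming bond both partial at the same moment. The forecaster expected the two carbon-oxygen distances to come out close to each other, and it expected O3-C4 to be a touch longer than O6-C4 since the incoming ketone oxygen would still be largely a carbonyl. The forecaster reasoned that C4 should give up its ester character at the transition state, and it guessed a figure for the free-energy climb from that cost.

The step drawn here, read from left to right, is a 1,5-shift of an acyl group between the two oxygens of an enol ester of a 1,3-dicarbonyl compound.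

Now the height of the climb. Unless something else is named, an energy here is a free energy (low modes after Grimme, 1 M) at ωB97M-V/def2-TZVP on geometries from B3LYP-D3(BJ)/def2-SVP in the gas phase, and a barrier is counted from the reactant at its lowest located minimum. The calculation gives a barrier of 22.0 kcal/mol in free energy (low modes after Grimme, 1 M) above the reactant at its lowest located minimum at ωB97M-V/def2-TZVP//B3LYP-D3(BJ)/def2-SVP in the gas phase. The blind forecast of 28.0 kcal/mol for the barrier in free energy (low modes after Grimme, 1 M) above the reactant at its lowest located minimum at ωB97M-V/def2-TZVP//B3LYP-D3(BJ)/def2-SVP in the gas phase lies 6.0 kcal/mol over the calculated value.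

Next the saddle point itself, which has a single imaginary frequency of 408i cm-1. Of the stretching of the two forming and breaking bonds in the imaginary mode, O3-C4 makes up 46%, and of the stretching of the two forming and breaking bonds in the imaginary mode, O6-C4 makes up 54%.

Then the distances. The forming bond finishes as O3-C4 measuring 1.39 Å at the product end of the path, and the optimised saddle point has O3-C4 measuring 1.77 Å at the transition state. The forecast of 2.02 Å for O3-C4 is 0.25 Å longer than the calculated value. The breaking bond opens as O6-C4 measuring 1.39 Å at the reactant end of the path, and the saddle point has O6-C4 measuring 1.76 Å at the transition state. The forecast of 1.95 Å for O6-C4 is 0.19 Å longer than the calculated value.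

How far have the bonds come? By bond order is meant the Wiberg bond order in the IAO basis, by charge the IAO charge, at B3LYP-D3(BJ)/def2-SVP. Around the migrating carbon the computed structure has a bond order of 0.45 for O3-C4 at the transition state and a bond order of 0.46 for O6-C4. Along the chain there is a bond order of 1.42 for O3-C1 and a bond order of 1.33 for C1-C5. Further on stand a bond order of 1.40 for C5-C8 and a bond order of 1.44 for C8-O6. For the two oxygens, the starting structure has O3 with a charge of -0.42 e at the reactant end of the path and O6 with a charge of -0.32 e. The saddle point has O3 with a charge of -0.39 e at the transition state and O6 with a charge of -0.37 e. O3-C4 stands at 46% of its change in bond order, and O6-C4 stands at 52% of its change in bond order. On average the two forming and breaking bonds stand at 49% of their change in bond order, with a synchronicity of 0.94 at the transition state. The blind forecast that the transition state would be central holds: the transition state is central.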